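The ring of `C[C:1]1=[C:7](Oc2ccccc2)[CH2:11][CH:2]=[CH:9][CH2:3]1` holds six carbons. Two of them are saturated: C11 carries H11 and C3 carries H3. C11 stands next to C7, which bears the phenoxy group, and C3 stands next to C1, which bears the methyl group. The other two ring carbons, C2 and C9, bear one hydrogen each. The step as drawn is `C[C:1]1=[C:7](Oc2ccccc2)[CH2:11][CH:2]=[CH:9][CH2:3]1>>C[c:1]1[c:7](Oc2ccccc2)[cH:11][cH:2][cH:9][cH:3]1.[H][H]`. The step drawn here, read from left to right, is a loss of dihydrogen from a cyclohexa-1,4-diene to an arene. The bonds H11-C11 and C3-H3 break and H11-H3 forms, and the product ring keeps both the methyl and the phenoxy group.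

The forecaster pictured both hydrogens leaving their carbons in one motion on the same side of the ring. It expected a tight cyclic saddle point with both carbon-hydrogen bonds largely broken and the new bond between the hydrogens only partly made. The forecaster reasoned that the ring would gain its aromatic character late. It reasoned that the barrier would have to pay for that mismatch. The forecaster judged the methyl and phenoxy groups too remote from the moving hydrogens to change much. The forecaster reasoned that the new aromatic ring and the new bond between the hydrogens should slightly outweigh the two alkene units and two carbon-hydrogen bonds given up. It expected the step to run downhill in electronic energy.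

For the energies from here on, the level is ωB97M-V/def2-TZVP//B3LYP-D3(BJ)/def2-SVP in the gas phase and the energies are given in electronic energy, unless something else is named; a barrier is counted from the reactant at its lowest located minimum. The calculation finds a 52.2 kcal/mol barrier in electronic energy above the reactant at its lowest located minimum at ωB97M-V/def2-TZVP//B3LYP-D3(BJ)/def2-SVP in the gas phase. The blind forecast of 44.0 kcal/mol for the barrier in electronic energy above the reactant at its lowest located minimum at ωB97M-V/def2-TZVP//B3LYP-D3(BJ)/def2-SVP in the gas phase lies 8.2 kcal/mol under the calculated value.

A second starting point is open, and there the computed path shows a 52.2 kcal/mol barrier in electronic energy above the minimum at the reactant end of the path at ωB97M-V/def2-TZVP//B3LYP-D3(BJ)/def2-SVP in the gas phase.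

Now the method changes while the structures stay put. With the saddle point and the minima on both sides kept as optimised at B3LYP-D3(BJ)/def2-SVP, the barrier in electronic energy above the reactant at its lowest located minimum in the gas phase comes to 48.3 kcal/mol at B3LYP-D3(BJ)/def2-SVP, 51.1 kcal/mol at B3LYP-D3(BJ)/6-31G(d), 48.9 kcal/mol at B3LYP-D3(BJ)/def2-TZVP, 53.4 kcal/mol at ωB97X-D/def2-SVP and 52.2 kcal/mol at ωB97M-V/def2-TZVP. One shift comes from the basis set alone: set against B3LYP-D3(BJ)/def2-SVP, B3LYP-D3(BJ)/6-31G(d)//B3LYP-D3(BJ)/def2-SVP raises the barrier, counted from the reactant at its lowest located minimum, by 2.7 kcal/mol, both in electronic energy in the gas phase. Another comes the same way: set against B3LYP-D3(BJ)/def2-SVP, B3LYP-D3(BJ)/def2-TZVP//B3LYP-D3(BJ)/def2-SVP moves the barrier, counted from the reactant at its lowest located minimum, by 0.6 kcal/mol, which counts as about the same, both in electronic energy in the gas phase. The last one swaps the functional: set against B3LYP-D3(BJ)/def2-SVP, ωB97X-D/def2-SVP//B3LYP-D3(BJ)/def2-SVP raises the barrier, counted from the reactant at its lowest located minimum, by 5.0 kcal/mol, both in electronic energy in the gas phase.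

Continuum solvent is the final thing to vary. Going from the gas phase to a conductor-like polarizable continuum model of acetonitrile at B3LYP-D3(BJ)/def2-SVP, in electronic energy, moves the barrier, counted from the reactant at its lowest located minimum, by 0.1 kcal/mol, which counts as about the same, and going from the gas phase to the SMD (solvation model based on density) continuum model of acetonitrile at B3LYP-D3(BJ)/def2-SVP, in electronic energy, moves the barrier, counted from the reactant at its lowest located minimum, by 0.1 kcal/mol, which counts as about the same. Going from the gas phase to a conductor-like polarizable continuum model of toluene at B3LYP-D3(BJ)/def2-SVP, in electronic energy, moves the barrier, counted from the reactant at its lowest located minimum, by 0.1 kcal/mol, which counts as about the same, and going from the gas phase to the SMD (solvation model based on density) continuum model of toluene at B3LYP-D3(BJ)/def2-SVP, in electronic energy, moves the barrier, counted from the reactant at its lowest located minimum, by 0.1 kcal/mol, which counts as about the same.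

That leaves the question of where the step leads. The path shows a -0.9 kcal/mol reaction energy in electronic energy between the minima at the two ends of the path at B3LYP-D3(BJ)/def2-SVP in the gas phase. It also shows a 2.0 kcal/mol reaction energy in electronic energy between the minima at the two ends of the path at ωB97M-V/def2-TZVP//B3LYP-D3(BJ)/def2-SVP in the gas phase. The separated molecules give a 3.2 kcal/mol reaction energy in electronic energy between the separate, relaxed molecules of the two sides at ωB97M-V/def2-TZVP//B3LYP-D3(BJ)/def2-SVP in the gas phase. The blind forecast of -10.0 kcal/mol for the reaction energy in electronic energy between the separate, relaxed molecules of the two sides at ωB97M-V/def2-TZVP//B3LYP-D3(BJ)/def2-SVP in the gas phase lies 13.2 kcal/mol under the calculated value.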